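Two reactions to keep side by side: `C[Si:7](C)(C)[CH2:9][C:4](C1OCCO1)=[O:3]>>C[Si:7](C)(C)[O:3][C:4](C1OCCO1)=[CH2:9]` and `C[Si:7](C)(C)[CH2:9][C:4](C1CC1)=[O:3]>>C[Si:7](C)(C)[O:3][C:4](C1CC1)=[CH2:9]`.

Taken from left to right as drawn, the one reaction is a 1,3-shift of a silyl group from carbon to oxygen and so is the other.

Same core in the 1,3-dioxolan-2-yl member and the cyclopropyl member: a trimethylsilyl group with its silicon Si7, plus the chain of C9, C4 and O3. Left-hand side of each: a ketone, with C4 as the carbonyl carbon and O3 as its oxygen, and the silicon held on the methylene carbon C9. Right-hand side of each: an alkene with a silyloxy group on C4, and C9 as its methylene end. Bond changes, once for both: Si7-O3 is the new bond and Si7-C9 is gone. C9-C4 rises to a double bond, and C4-O3 drops to a single bond.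

The one changed group is the ring on C4. In the 1,3-dioxolan-2-yl member it is a five-membered ring with two oxygens, joined through the carbon between them. In the cyclopropyl member it is a three-membered carbon ring, joined through one of its carbons. On both sides of both reactions, this group sits directly on C4, an atom whose bonds change.

The structures of reactants and products were optimised once, in the gas phase, and both media use them; two reaction energies within 1.0 kcal/mol of each other are too close to call; otherwise the more negative one is named as the lower; the reaction energies compared are electronic ones, from the single level B3LYP-D3(BJ)/def2-SVP; one definition serves both members: right-hand side less left-hand side, taken between the reactant and the product, each at its lowest located minimum.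

The 1,3-dioxolan-2-yl member has a reaction energy of -9.2 kcal/mol in the gas phase, the cyclopropyl member one of -5.8 kcal/mol: a difference of 3.4 kcal/mol, and the 1,3-dioxolan-2-yl member lies lower.

In a conductor-like polarizable continuum model of acetonitrile, -7.5 kcal/mol is computed as the reaction energy of the 1,3-dioxolan-2-yl member, -3.8 kcal/mol as that of the cyclopropyl member: a difference of 3.7 kcal/mol, and the 1,3-dioxolan-2-yl member lies lower.

The difference, the cyclopropyl member's reaction energy less the 1,3-dioxolan-2-yl member's, is what a formal exchange would cost or give: the cyclopropyl member's reaction forwards together with the 1,3-dioxolan-2-yl member's backwards.

The 1,3-dioxolan-2-yl member's reaction energy shifts by +1.7 kcal/mol between the gas phase and the conductor-like model of acetonitrile; the cyclopropyl member's shifts by +2.0 kcal/mol; with its sign, the difference is +3.4 kcal/mol before and +3.7 kcal/mol after the change, 0.3 kcal/mol apart.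

For 196 pairs from 185 reactions of the class, 0.4 kcal/mol is the median size of a difference's change, 1.9 kcal/mol that of a reaction energy's shift; in eight pairs out of ten the change is 0.7 kcal/mol or less; a lower member can be named in the gas phase in 145 pairs: in the conductor-like model of acetonitrile the same member is lower in 135, the other in none, and the call is too close in 10; that count includes this pair.

In the case of one more pair from this class, take the difference as it stands in the gas phase and use that value in the conductor-like model of acetonitrile: eight pairs out of ten stay within 0.7 kcal/mol; the lower member stays the lower in 135 of 145 pairs that can be ranked; single reaction energies are shifted at least twice as much, 1.9 kcal/mol against 0.4 kcal/mol in the median; the accuracy of the continuum model is not what these counts test.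

In this pair the difference changes by 0.3 kcal/mol, within the rule's 0.7 kcal/mol; the ranking is the same both times: the 1,3-dioxolan-2-yl member lies lower in the gas phase and in the conductor-like model of acetonitrile.

How often such an estimate holds was counted on some computed cases of the class; for further cases it may hold less often.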